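`[NH:3]=[CH2:9].NN[NH:5][C:4](N)=O`

The forecaster thought of a four-centre insertion on seeing the two structures. It pictured the double bond of the imine adding across a single bond of the other molecule. As drawn, C9-N5 forms, N3-C4 forms and N5-C4 breaks, and no hydrogen changes its place. The whole step is `[NH:3]=[CH2:9].NN[NH:5][C:4](N)=O>>NN[NH:5][CH2:9][NH:3][C:4](N)=O`.

What did the forecaster make of the barrier? The forecaster reasoned that the lone pair on N5 should attack C9. It reasoned that N3 would have to attack the carbonyl carbon C4 while the old link to C4 gave way. The forecaster argued that no proton relay could ease the passage, so that the whole cost of the small ring would have to be paid. It thought that insertion into an amide-type link should be expensive, and it expected the reactivity of N5, C9 and C4 to take something off the price.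

How did it picture the geometry? The forecaster reasoned that N5 would meet an open methylene carbon with a soft pi system, so that the new link at C9 should be the less developed of the two. It expected the contact at the carbonyl carbon to be the shorter one. The forecaster judged that the bonds would stand about midway in their change, and it concluded that the transition state should be central.

Now the calculation, beginning with names: partner A is `[CH2:9]=[NH:3]`, which bears N3 and C9, and partner B is `NN[NH:5][C:4](N)=O`, which bears C4 and N5. At the saddle point the reacting atoms form a ring of four atoms, and the vibrational analysis there yields a single imaginary frequency of 552i cm-1.

How high is the barrier? For the energies, barriers are counted from the separated molecules; unless something else is named they are given in electronic energy, in the gas phase, at M06-2X/def2-TZVP//B3LYP-D3(BJ)/def2-SVP. At the level of the geometry alone the climb comes out as a 37.0 kcal/mol barrier in electronic energy above the separated molecules at B3LYP-D3(BJ)/def2-SVP in the gas phase. Split between the two molecules, the 13.1 kcal/mol of electronic energy to distort partner A, the 24.0 kcal/mol of electronic energy to distort partner B and the electronic interaction energy of -0.1 kcal/mol between them add up to the barrier of 37.0 kcal/mol in electronic energy above the separated molecules at B3LYP-D3(BJ)/def2-SVP in the gas phase. The refined single point gives a 41.2 kcal/mol barrier in electronic energy above the separated molecules at M06-2X/def2-TZVP//B3LYP-D3(BJ)/def2-SVP in the gas phase. On that height, the blind forecast of 38.0 kcal/mol for the barrier in electronic energy above the separated molecules at M06-2X/def2-TZVP//B3LYP-D3(BJ)/def2-SVP in the gas phase was 3.2 kcal/mol too low.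

Where does the bond from the chain nitrogen to the methylene carbon stand? The optimised saddle point has a C9-N5 distance of 1.73 Å at the transition state, against a C9-N5 distance of 1.45 Å at the product end of the path. The blind forecast of 1.95 Å for C9-N5 at the transition state was 0.22 Å too long.

And the bond to the carbonyl carbon? The same structure shows an N3-C4 distance of 2.13 Å, and the path ends with an N3-C4 distance of 1.40 Å at the product end of the path. For this contact, the blind forecast of 1.72 Å for N3-C4 at the transition state was 0.41 Å too short.

What of the bond that has to go? The calculation finds an N5-C4 distance of 1.58 Å, set beside an N5-C4 distance of 1.39 Å at the reactant end of the path.

How far has each bond come? Here bond orders are Wiberg bond orders in the IAO basis and charges are IAO charges, at B3LYP-D3(BJ)/def2-SVP. By that measure C9-N5 has made 61% of its change in bond order at the transition state, while N3-C4 has made 25% of its change in bond order. For the breaking bond, N5-C4 has made 31% of its change in bond order. Over all of them, on average the three forming and breaking bonds stand at 39% of their change in bond order. Concerning the place of the saddle point along the path, the blind forecast that the transition state would be central does not hold: this is an early transition state.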